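`C1CC([C:4]#[C:5][CH2:2][O:1][CH:6]=[CH2:3])C1`

A: One new bond and one broken bond define this step: C3-C4 has to form and O1-C2 has to break. The reactant is `C1CC([C:4]#[C:5][CH2:2][O:1][CH:6]=[CH2:3])C1`. C4 carries the cyclobutane ring and is triple-bonded to C5. C5 is joined to the methylene carbon C2, and C2 to O1. O1 carries a two-carbon unit, C6 and C3, joined by a double bond.

B: What happens to the bonds in between?

A: C6-O1 rises to a double bond and C3-C6 drops to a single bond. C2-C5 rises to a double bond, and the triple bond C5-C4 drops to a double bond. That leaves `[CH2:2]=[C:5]=[C:4]([CH2:3][CH:6]=[O:1])C1CCC1`, with an aldehyde group at C6 and cumulated double bonds running through C4, C5 and C2. As drawn, from left to right, this step is a propargyl Claisen-type [3,3]-sigmatropic rearrangement to an allene.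

B: Does the four-membered ring take part?

A: Its bonds are on neither list of changes; the ring is drawn the same on both sides.

B: Where do the structures come from?

A: The saddle point and the minima on both sides were optimised at B3LYP-D3(BJ)/def2-SVP in gas phase. At the saddle point the reacting atoms C3, C4, C5, C2, O1 and C6 form a ring of six atoms. Every other level here is a single point on those geometries.

B: Then what is open? How high is the barrier at the geometry's own level, and how far does it differ at each of the other levels? And what energy separates the two sides at each?

A: What follows is electronic energy at B3LYP-D3(BJ)/def2-SVP in the gas phase wherever nothing else is named, with each barrier counted from the reactant at its lowest located minimum.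

B: Take the shifts ahead of the barriers.

A: Set against B3LYP-D3(BJ)/def2-SVP, M06-2X/6-31G(d)//B3LYP-D3(BJ)/def2-SVP raises the barrier, counted from the reactant at its lowest located minimum, by 4.7 kcal/mol, both in electronic energy in the gas phase.

B: The next level?

A: Set against B3LYP-D3(BJ)/def2-SVP, ωB97M-V/def2-TZVP//B3LYP-D3(BJ)/def2-SVP raises the barrier, counted from the reactant at its lowest located minimum, by 4.3 kcal/mol, both in electronic energy in the gas phase.

B: And the remaining one?

A: Set against B3LYP-D3(BJ)/def2-SVP, ωB97X-D/def2-SVP//B3LYP-D3(BJ)/def2-SVP raises the barrier, counted from the reactant at its lowest located minimum, by 6.1 kcal/mol, both in electronic energy in the gas phase.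

B: Now the barriers themselves, in that same order.

A: Keeping the structures of the saddle point and of the minima on both sides as B3LYP-D3(BJ)/def2-SVP gave them, the barrier in electronic energy above the reactant at its lowest located minimum in the gas phase is 27.9 kcal/mol at B3LYP-D3(BJ)/def2-SVP, 32.6 kcal/mol at M06-2X/6-31G(d), 32.3 kcal/mol at ωB97M-V/def2-TZVP and 34.0 kcal/mol at ωB97X-D/def2-SVP.

B: What separates the two sides of the step?

A: For this rearrangement the calculation has a reaction energy in electronic energy between the separate, relaxed molecules of the two sides at B3LYP-D3(BJ)/def2-SVP in the gas phase that comes to -21.4 kcal/mol. Next comes a reaction energy in electronic energy between the separate, relaxed molecules of the two sides at M06-2X/6-31G(d)//B3LYP-D3(BJ)/def2-SVP in the gas phase that comes to -18.9 kcal/mol. Then there is a reaction energy in electronic energy between the separate, relaxed molecules of the two sides at ωB97M-V/def2-TZVP//B3LYP-D3(BJ)/def2-SVP in the gas phase that comes to -20.2 kcal/mol. The fourth entry is a reaction energy in electronic energy between the separate, relaxed molecules of the two sides at ωB97X-D/def2-SVP//B3LYP-D3(BJ)/def2-SVP in the gas phase that comes to -22.0 kcal/mol.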